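In `COC[C@:9]1([Cl:4])[N:6]=[N:7]1>>COC[C:9][Cl:4].[N:6]#[N:7]` the bonds that have to break are C9-N6 and C9-N7. As drawn, from left to right, this step is a loss of dinitrogen from a diazirine to a carbene. The product side holds no bond between two atoms that stand unbonded in the reactant. The reactant `COC[C:9]1([Cl:4])[N:6]=[N:7]1` contains a three-membered ring of one carbon and two nitrogen atoms. Its ring carbon, C9, bears the chlorine atom Cl4 and a methoxymethyl group, attached through the methylene carbon, whose oxygen carries a methyl group. N6 and N7 are drawn with a double bond between them and have no further substituents. In the carbene `COC[C:9][Cl:4]`, C9 has two neighbours, Cl4 and that methylene carbon, and carries no formal charge. The second product, dinitrogen `[N:6]#[N:7]`, is the pair N6 and N7, now drawn with a triple bond. The two levels differ in how the energy is computed, not in the structures: the geometries are those of B3LYP-D3(BJ)/def2-SVP; reaction energies are differences between the separate, relaxed molecules of the two sides; electronic energies in the gas phase are used throughout. This step's reaction energy is 13.4 kcal/mol at B3LYP-D3(BJ)/def2-SVP and 5.6 kcal/mol at B3LYP-D3(BJ)/def2-TZVP; the shift is -7.8 kcal/mol. Within the class, over 107 counted steps, shifts run from -8.5 kcal/mol to -7.2 kcal/mol in eight cases of ten, with a median of -7.9 kcal/mol; this step is among those counted and lies inside that span. For a further step of this class, the class's rule gives that step's reaction energy at B3LYP-D3(BJ)/def2-TZVP as the one at B3LYP-D3(BJ)/def2-SVP less 7.9 kcal/mol; 0.7 kcal/mol is the margin, as far as that span reaches from the median; it is the shift's spread that the margin measures: how near either level comes to the true value is another matter. Applied to this step, the rule turns 13.4 kcal/mol into 5.5 kcal/mol (less 7.9 kcal/mol); at B3LYP-D3(BJ)/def2-TZVP the calculation gives 5.6 kcal/mol, 0.1 kcal/mol away, inside the margin.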